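Look at the bonds that have to be made and broken in `CC(C)(C)/[CH:3]=[O+:8]/[BH3-:1]>>CC(C)(C)[CH2:3][O:8][BH2:1]`. The step drawn here, read from left to right, is a hydride shift from boron to carbon in the Lewis adduct of a borane and a carbonyl compound. Which bonds are those? H1-C3 forms and B1-H1 breaks, so one hydrogen, H1, changes partner, from boron to carbon. C3-O8 drops to a single bond. And B1-O8? You find it drawn as a single bond on both sides of the arrow.

Now read the reactant with care. What does boron carry in `[BH3-:1]/[O+:8]=[CH:3]/C(C)(C)C`? B1 has four bonds, one to H1, two to further hydrogens and one to O8, and it bears the formal negative charge. And oxygen? O8 has two neighbours, B1 and C3, with a double bond to C3, and it bears the formal positive charge. What sits on C3 beyond that double bond? You see one hydrogen, which carries no label, and a tert-butyl group, a quaternary carbon with three methyl groups. That group carries no label either: none of its bonds is among those that change. Four atoms take part, then: H1, B1, C3 and O8.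

What is new in `[BH2:1][O:8][CH2:3]C(C)(C)C`? You see a neutral molecule, drawn with formal charges on none of its atoms, and the new bond is H1-C3. C3 now bears two hydrogens, the tert-butyl group and O8. B1, with three bonds, now bears two hydrogens and O8.

Gas phase, electronic energies, barriers from the reactant at its lowest located minimum; the geometries come from B3LYP-D3(BJ)/def2-SVP. This step's barrier reads 15.3 kcal/mol at B3LYP-D3(BJ)/def2-SVP and 13.6 kcal/mol at ωB97M-V/def2-TZVP, a move by -1.7 kcal/mol. The class's own record, 151 steps computed alike: a median move of -1.7 kcal/mol, eight of ten from -2.6 kcal/mol to -0.8 kcal/mol: this step lies inside that span. A next step of this class computed alike: its barrier at B3LYP-D3(BJ)/def2-SVP plus the class's median, give or take 0.9 kcal/mol, is what to expect at ωB97M-V/def2-TZVP: it held in eight of ten or more of these steps. For this step the sum is 13.6 kcal/mol and the barrier at ωB97M-V/def2-TZVP 13.6 kcal/mol: 0.0 kcal/mol apart, within the allowance; with nothing added the two barriers lie 1.7 kcal/mol apart; this step is itself among the 151 steps counted.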